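Which bonds have to be made and which broken, going by the atom labels? Read the reaction as drawn: `C[N+:7](=[CH2:6])[C-:2](C(F)(F)F)[C:4](C(F)F)=[O:1]>>C[N:7]1[CH2:6][O:1][C:4](C(F)F)=[C:2]1C(F)(F)F`. As drawn, from left to right, this step is a ring closure of an acyl azomethine ylide to a 4-oxazoline. What do you start from? The reactant has a formal positive charge on N7 and a formal negative charge on C2. C6 is a methylene end, double-bonded to N7, and O1 is the oxygen of the carbonyl group on C4. What has to be made? One new bond, C6-O1, which joins the methylene end to the carbonyl oxygen. What has to be broken? No bond is drawn as breaking. N7-C6 drops to a single bond, and C4-O1 drops to a single bond. C2-C4 rises to a double bond. What sits at the reacting atoms? N7 bears a methyl group, C2 a trifluoromethyl group and C4 a difluoromethyl group, while C6 carries two hydrogens. And the product? You now have a five-membered ring of N7, C6, O1, C4 and C2, and it bears no formal charges. The geometries are those optimised in the gas phase, and a solvent model enters by single-point energies on them; as its zero a barrier has the reactant at its lowest located minimum; the level is B3LYP-D3(BJ)/def2-SVP throughout, and the kind of energy is electronic. This step's barrier stands at 5.6 kcal/mol in the gas phase and at 6.0 kcal/mol in a conductor-like polarizable continuum model of toluene, a shift of +0.4 kcal/mol with the change of medium. With 43 steps of this class counted, the median of the shifts is +0.6 kcal/mol, and +0.2 kcal/mol to +1.0 kcal/mol is the span of eight in ten; this step belongs to those counted and lies within that span. If a further step of this class is in question, add 0.6 kcal/mol to its barrier in the gas phase to estimate the one in the conductor-like model of toluene, plus or minus 0.4 kcal/mol, the span's greatest distance from the median; such a margin leaves the continuum model's own error aside; at 0.4 kcal/mol the margin is over half of the median's 0.6 kcal/mol: the rule says which way the barrier shifts rather than how far. Taking this step as the case, 5.6 kcal/mol plus 0.6 kcal/mol is 6.2 kcal/mol; the barrier computed in the conductor-like model of toluene is 6.0 kcal/mol; the two lie 0.2 kcal/mol apart, inside the margin; the barrier in the gas phase, left as it is, lies 0.4 kcal/mol from the value computed in the conductor-like model of toluene.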